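Look at what is drawn on the board: two molecules, `[CH2:7]=[C:5](F)[CH:4]=[O:9]` and `[CH2:7]=[C:5]([CH:4]=[O:9])CC`, each meeting cyclopropene, `[CH:8]1=[CH:6]C1`. What differs? One group on C5: a fluorine in the fluoro member, an ethyl group in the ethyl member. Which bonds must form? Two, C7-C6 and O9-C8, and you arrive at `F[C:5]1=[CH:4][O:9][C@H:8]2C[C@H:6]2[CH2:7]1` or `CC[C:5]1=[CH:4][O:9][C@H:8]2C[C@H:6]2[CH2:7]1`. The drawn bonds shift as well: C7-C5 drops to a single bond, C5-C4 rises to a double bond, C4-O9 drops to a single bond, and C6-C8 drops to a single bond. Where does that leave the group? C5 takes part in neither new bond, but it stands next to C7, and two of its own bonds change.

What could you say from the drawing alone? The forecaster reasoned that the barrier would depend on the height of the enal's empty orbital. It reasoned that an ethyl group would push density into the enal and raise that orbital. The forecaster expected a fluorine on C5 to pull density strongly and to lower that orbital. It concluded that the fluoro member would have the lower barrier, and it guessed a size for the gap.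

What follows is electronic energy at ωB97M-V/def2-TZVP on geometries from B3LYP-D3(BJ)/def2-SVP in the gas phase wherever nothing else is named, with each barrier counted from the separated molecules. On the two barriers, the blind forecast that the fluoro member would have the lower barrier holds: the barrier in electronic energy above the separated molecules at ωB97M-V/def2-TZVP//B3LYP-D3(BJ)/def2-SVP in the gas phase for the ethyl member, 14.5 kcal/mol, is higher than that for the fluoro member, 12.9 kcal/mol. The blind forecast of 2.5 kcal/mol for the gap by which the fluoro member would lie below the other, both barriers taken in electronic energy above the separated molecules at ωB97M-V/def2-TZVP//B3LYP-D3(BJ)/def2-SVP in the gas phase, came out 0.9 kcal/mol too large, which counts as a hit.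

How far apart do the members stand, then? The barrier in electronic energy above the separated molecules at ωB97M-V/def2-TZVP//B3LYP-D3(BJ)/def2-SVP in the gas phase of the fluoro member lies 1.6 kcal/mol below that of the ethyl member.

Now turn to the transition states. By bond order is meant the Wiberg bond order in the IAO basis, at B3LYP-D3(BJ)/def2-SVP. Which bonds do you ask about? Take C7-C6, on the atom beside C5, and then O9-C8 at the other end of the enal. Here, C7-C6 is further along than O9-C8 at the transition state of the ethyl member. Set the two members side by side, and the two members are about the same in the mean share of their change in bond order that the two forming bonds have made, the share of its change in bond order that C7-C6 has made, the share of its change in bond order that O9-C8 has made and the synchronicity, all at the transition state. Where on the path do they stand? The transition state is early in both members.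

And where does the step end? The reaction energy in electronic energy between the separate, relaxed molecules of the two sides at ωB97M-V/def2-TZVP//B3LYP-D3(BJ)/def2-SVP in the gas phase for the ethyl member, -53.3 kcal/mol, is higher than that for the fluoro member, -54.4 kcal/mol.

One last look at the barriers: the barrier in electronic energy above the separated molecules at B3LYP-D3(BJ)/def2-SVP in the gas phase for the fluoro member, 6.2 kcal/mol, is lower than that for the ethyl member, 8.3 kcal/mol.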